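Look at what sits on the reacting atoms in `C[C:5](=[O:1])[N:9](C)[SiH2:3]C1CCCC1>>C/[C:5]([O:1][SiH2:3]C1CCCC1)=[N:9]\C`. Si3 is bonded to N9 and carries two hydrogens and a cyclopentyl group. N9 also bears a methyl group, and C5 bears a methyl group and the doubly bonded O1. What happens? Si3-O1 forms and Si3-N9 breaks in the same step, while N9-C5 rises to a double bond and C5-O1 drops to a single bond.

Now take `C[C:5](=[O:1])[N:9](C)[SiH2:3]c1ccccc1F`. Here the 2-fluorophenyl group stands on Si3 in place of the cyclopentyl group, and everything else is unchanged. Where is the change, then? Directly on an atom that gains one bond and loses another.

What would you say from the structures alone? The forecaster pictured a five-coordinate silicon at the transition state. The forecaster reasoned that the 2-fluorophenyl group would draw charge off silicon and would make that extra coordination bearable. It argued that the ortho fluorine should add to this pull. It expected the cyclopentyl group to push charge onto silicon, and it thought the branched carbon next to silicon would stand in the way more than a rotatable aryl ring. The forecaster concluded that the 2-fluorophenyl member would have the lower barrier, and it guessed a size for the gap.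

The level is ωB97M-V/def2-TZVP//B3LYP-D3(BJ)/def2-SVP in the gas phase, the energies are given in electronic energy and a barrier is counted from the minimum at the reactant end of the path, unless something else is named. The blind forecast that the 2-fluorophenyl member would have the lower barrier holds: the barrier in electronic energy above the minimum at the reactant end of the path at ωB97M-V/def2-TZVP//B3LYP-D3(BJ)/def2-SVP in the gas phase for the 2-fluorophenyl member, 12.0 kcal/mol, is lower than that for the cyclopentyl member, 13.2 kcal/mol. Next, the size of the gap: the blind forecast of 3.0 kcal/mol for the gap by which the 2-fluorophenyl member would lie below the other, both barriers taken in electronic energy above the minimum at the reactant end of the path at ωB97M-V/def2-TZVP//B3LYP-D3(BJ)/def2-SVP in the gas phase, came out 1.8 kcal/mol too large, which counts as a hit. Put the two members side by side: the barrier in electronic energy above the minimum at the reactant end of the path at ωB97M-V/def2-TZVP//B3LYP-D3(BJ)/def2-SVP in the gas phase of the 2-fluorophenyl member lies 1.2 kcal/mol below that of the cyclopentyl member.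

What do you find at the two transition states? By bond order is meant the Wiberg bond order in the IAO basis, at B3LYP-D3(BJ)/def2-SVP. The group stands on Si3. The bonds to ask about are Si3-O1 and Si3-N9, then how evenly they move. The two members are about the same in the mean share of their change in bond order that the two forming and breaking bonds have made, the share of its change in bond order that Si3-O1 has made, the share of its change in bond order that Si3-N9 has made and the synchronicity, all at the transition state. And the position of the saddle point along the path? The transition state is central in both members.

Where does the step end? The reaction energy in electronic energy between the minima at the two ends of the path at ωB97M-V/def2-TZVP//B3LYP-D3(BJ)/def2-SVP in the gas phase for the cyclopentyl member, 4.8 kcal/mol, and that for the 2-fluorophenyl member, 3.8 kcal/mol, are about the same.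

One more pair of barriers closes the case. The cyclopentyl member has a 15.4 kcal/mol barrier in electronic energy above the minimum at the reactant end of the path at B3LYP-D3(BJ)/def2-SVP in the gas phase for the cyclopentyl member. The 2-fluorophenyl member has a 14.3 kcal/mol barrier in electronic energy above the minimum at the reactant end of the path at B3LYP-D3(BJ)/def2-SVP in the gas phase for the 2-fluorophenyl member.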